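The question is how high the barrier of the step `COC(=O)[N-:6][N+:7](C)=[CH2:1].C/[CH:9]=[CH:3]/C>>COC(=O)[N:6]1[N:7](C)[CH2:1][C@@H:9](C)[C@@H:3]1C` stands, how long the two forming bonds are at its transition state, and what that transition state looks like.

On seeing these structures, the forecaster thought that the ester group on N6 would draw electron density from the anionic nitrogen and damp the nucleophilicity of the dipole. As drawn, from left to right, this step is a 1,3-dipolar cycloaddition of an azomethine imine to an alkene. Partner A is `[CH2:1]=[N+:7](C)[N-:6]C(=O)OC`, which bears C1, N6 and N7, and partner B is `C/[CH:9]=[CH:3]/C`, which bears C3 and C9.

The drawing gives the following connections. N6 bears the ester group and the negative formal charge, and N7 bears a methyl group and the positive formal charge. C1 is the methylene end, joined to N7 by a double bond. C3 and C9 are the two alkene carbons, each with one methyl group, and those methyl groups stand trans across the double bond. C1-C9 forms and N6-C3 forms, while C1-N7 drops to a single bond and C9-C3 drops to a single bond. The product holds a five-membered ring with two nitrogens and three carbons.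

The forecaster reasoned that partner B was an unactivated alkene, and it reasoned that no strong donor-acceptor pairing would lower the barrier. It expected the methyl groups on C3 and C9 to resist the approach of partner A. The forecaster expected a barrier above that of a bare ethylene partner, counted from the complex of the two partners.

For the lengths, the forecaster reasoned that C1 was the softer end of the dipole and mistook it for the more carbanion-like end, though in an azomethine imine the carbon is the electrophilic end and the terminal nitrogen, N6, is the nucleophilic one. On that premise, it expected C1 to reach the alkene more readily than the ester-deactivated N6. C1-C9 should then be the shorter of the two forming bonds at the transition state, and N6-C3 should be the longer.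

For the look of the transition state, the forecaster reasoned that both bonds would still be long at that point. It judged the reaction to be moderately exothermic. It thought that the ring would be only partly pyramidalized. The forecaster concluded that the transition state would sit roughly midway along the path and would be central.

The calculation starts from the frontier orbitals of the two partners. The gap from the HOMO of partner B to the LUMO of partner A at B3LYP-D3(BJ)/def2-SVP, 5.0 eV, is smaller than the gap from the HOMO of partner A to the LUMO of partner B at B3LYP-D3(BJ)/def2-SVP, 6.7 eV.

The energy of the step is the next question. Energies are given in electronic energy at ωB97M-V/def2-TZVP//B3LYP-D3(BJ)/def2-SVP in the gas phase and a barrier is counted from the complex of the two partners, unless something else is named. The 9.8 kcal/mol of electronic energy to distort partner A, the 8.6 kcal/mol of electronic energy to distort partner B and the electronic interaction energy of -15.7 kcal/mol between them add up to the barrier of 2.7 kcal/mol in electronic energy above the separated molecules at B3LYP-D3(BJ)/def2-SVP in the gas phase. The electronic distortion energy of partner B at B3LYP-D3(BJ)/def2-SVP in the gas phase, 8.6 kcal/mol, is smaller than that of partner A, 9.8 kcal/mol. With the complex as the starting point, the calculation arrives at a 13.8 kcal/mol barrier in electronic energy above the complex of the two partners at ωB97M-V/def2-TZVP//B3LYP-D3(BJ)/def2-SVP in the gas phase. The blind forecast of 20.0 kcal/mol for the barrier in electronic energy above the complex of the two partners at ωB97M-V/def2-TZVP//B3LYP-D3(BJ)/def2-SVP in the gas phase turned out 6.2 kcal/mol too high. For the whole step there is a reaction energy that comes to -46.8 kcal/mol in electronic energy between the minima at the two ends of the path at ωB97M-V/def2-TZVP//B3LYP-D3(BJ)/def2-SVP in the gas phase.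

The geometry of the saddle point comes next. The optimised structure has a C1-C9 distance of 2.24 Å at the transition state. The forecast of 2.20 Å for C1-C9 turned out 0.04 Å too short, which counts as a hit. The second new bond shows an N6-C3 distance of 2.31 Å. The forecast of 2.40 Å for N6-C3 turned out 0.09 Å too long, which counts as a hit. The finished ring has a C1-C9 distance of 1.54 Å at the product end of the path and an N6-C3 distance of 1.48 Å.

The look of the transition state rests on charges and bond orders. The charges are IAO charges and the bond orders are of Wiberg's kind, in the IAO basis, at B3LYP-D3(BJ)/def2-SVP. Along the path the bonds change in one stage. On partner A, the path opens with C1 with a charge of -0.20 e at the reactant end of the path and N6 with a charge of -0.38 e. The saddle point has C1 with a charge of -0.15 e at the transition state and N6 with a charge of -0.33 e. On partner B, the path opens with C9 with a charge of -0.16 e at the reactant end of the path and C3 with a charge of -0.12 e. The saddle point has C9 with a charge of -0.17 e at the transition state and C3 with a charge of -0.06 e.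

The forming bonds carry a bond order of 0.34 for C1-C9 and a bond order of 0.25 for N6-C3. The two bonds drawn double in the reactants stand at a bond order of 1.41 for C1-N7 and a bond order of 1.55 for C9-C3. C1-C9 stands at 34% of its change in bond order, and N6-C3 stands at 27% of its change in bond order. On average the two forming bonds stand at 30% of their change in bond order, with a synchronicity of 0.87 at the transition state. The blind forecast that the transition state would be central does not hold: this is an early transition state.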